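A: Look at the groups in `[CH2:6]=[C:7]([C@H](O)/C=C(/CCC=C(C)C)C)C(OC)=O.C[CH:4]C>>C/C(CCC=C(C)C)=C\[C@@H](O)[C:7](C(=O)OC)[CH2:6][CH:4](C)C`. C7 carries the ester group and a carbon bearing the hydroxyl group. C6 is a bare methylene end, and C4 is the radical carbon of the isopropyl radical, with two methyl groups on it.
B: Which bonds change?
A: C6-C4 forms, and C6-C7 becomes a single bond. The drawing shows an attack of a carbon radical on the methylene end of an alkene that bears a carbonyl group.
B: What would one expect from the structures alone?
A: The forecaster judged the polar match to be good. It reasoned that the ester group would lower the acceptor orbital of the alkene. The forecaster expected a strongly exothermic step, with an early transition state and a long forming bond.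
B: And the height of the climb?
A: The forecaster thought that some dispersion binding between the partners would have to be partly given up. It reasoned that a tighter transition state would lose some soft-mode entropy, and that this would add to the free energy.
B: What does the transition state look like?
A: The saddle point shows C6-C4 measuring 2.35 Å in the transition state, with a C6-C7 distance of 1.35 Å in the transition structure. The forecast of 2.32 Å for C6-C4 proved 0.03 Å too short.
B: And on either side of it?
A: The optimised structures have C6-C7 of length 1.33 Å in the path's first minimum and C6-C7 measuring 1.49 Å at the product end of the path, next to C6-C4 measuring 1.55 Å at the product end.
B: How large is the barrier?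
A: Behind coordinates and energies stands OrbMol v2, which is a neural network potential. The scale is gas-phase free energy (1 atm, 298 K, low modes treated after Grimme), from the two partners' complex. The calculation arrives at a barrier that comes to 4.8 kcal/mol. The blind forecast of 7.0 kcal/mol for the barrier lay 2.2 kcal/mol too high. The start is one located arrangement of the partners, in one conformer, which need not be the lowest.
B: And the overall energy of the step?
A: The step comes out with a reaction energy of -25.0 kcal/mol between the two end minima. The potential was trained to match ωB97M-V in def2-TZVPD.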